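For the step `[N-:3]=[N+:5]=[O:8].COB(OC)[C:1]#[CH:6]>>COB(OC)[c:1]1[n:3][n:5][o:8][cH:6]1`, which bonds change, and how far is its barrier corrected? At the saddle point the reacting atoms N3, N5, O8, C6 and C1 form a ring of five atoms. The step drawn here, read from left to right, is a 1,3-dipolar cycloaddition of nitrous oxide to an alkyne. Nitrous oxide is a chain of three atoms, N3, N5 and O8, drawn with two double bonds, a formal minus charge on the terminal nitrogen N3 and a formal plus charge on the central nitrogen N5. Its partner is a terminal alkyne: C6 bears a hydrogen, and C1 bears a boron atom that carries two methoxy groups. Two bonds form: O8-C6 joins the oxygen to the carbon bearing hydrogen, and N3-C1 joins the terminal nitrogen to the carbon bearing boron. C6-C1 is drawn as a triple bond in the alkyne, and N5-N3 and O8-N5 are drawn as double bonds in nitrous oxide; all three stand as ring bonds in the product. That new five-membered ring carries no formal charge; in it C1 bears the boron group, C6 bears the hydrogen, and N3, N5 and O8 bear no substituent. The two barriers told here count from the separated molecules; in this class two molecules meet at the saddle point; all at B3LYP-D3(BJ)/def2-SVP in the gas phase, the geometries and harmonic frequencies too. At absolute zero the vibrations still hold energy, the zero-point energy; its change up to the saddle point corrects the electronic barrier. A correction of +0.6 kcal/mol leads from this step's barrier of 22.1 kcal/mol in electronic energy to 22.7 kcal/mol with zero-point energy. 119 steps of the class are counted: their median correction is +0.6 kcal/mol, and four of five run from +0.5 kcal/mol to +0.7 kcal/mol; this step's correction lies inside that range. To estimate a further step of this class, add 0.6 kcal/mol to its electronic barrier and expect to be within 0.1 kcal/mol, as for at least four in five counted steps. 22.1 kcal/mol plus 0.6 kcal/mol makes 22.7 kcal/mol; computed: 22.7 kcal/mol; the gap, 0.0 kcal/mol, lies inside the margin.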